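The ring to watch is the one that the reacting atoms form at the saddle point of `Cl[C:4]#[N+:8][O-:6].c1ccc([C:7](c2ncco2)=[O:5])cc1>>Cl[C:4]1=[N:8][O:6][C@:7](c2ccccc2)(c2ncco2)[O:5]1`: five atoms, C4, N8, O6, C7 and O5. C4 carries the chlorine and is triple-bonded to N8, which bears the positive charge; O6, on N8, bears the negative one. C7 carries a phenyl ring and a second, five-membered ring, and is double-bonded to O5. Two bonds have to form, C4-O5 and O6-C7, while C4-N8 drops to a double bond and O5-C7 drops to a single bond. As drawn, from left to right, this step is a 1,3-dipolar cycloaddition of a nitrile oxide to a carbonyl group.

What has to be known before any barrier for this step can be taken seriously? Its level, to begin with. The saddle point and the minima on both sides were optimised at B3LYP-D3(BJ)/def2-SVP, and every other level here is a single point on those geometries. Unless something else is named, barriers are counted from the separated molecules and given in electronic energy, in the gas phase, at B3LYP-D3(BJ)/def2-SVP. The open question is what each other level does to the barrier: in which direction, and by how much?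

Take the levels one at a time, and ask first about B3LYP/def2-SVP. With B3LYP-D3(BJ)/def2-SVP as the reference, B3LYP/def2-SVP//B3LYP-D3(BJ)/def2-SVP gives a barrier, counted from the separated molecules, that is 6.6 kcal/mol higher, in electronic energy in the gas phase. What of B3LYP-D3(BJ)/6-31G(d), with its other basis set? With B3LYP-D3(BJ)/def2-SVP as the reference, B3LYP-D3(BJ)/6-31G(d)//B3LYP-D3(BJ)/def2-SVP gives a barrier, counted from the separated molecules, that is 1.7 kcal/mol lower, in electronic energy in the gas phase. And B3LYP/6-31G(d), which differs from the reference in both parts of its name? With B3LYP-D3(BJ)/def2-SVP as the reference, B3LYP/6-31G(d)//B3LYP-D3(BJ)/def2-SVP gives a barrier, counted from the separated molecules, that is 4.9 kcal/mol higher, in electronic energy in the gas phase. The remaining level to ask about is ωB97M-V/def2-TZVP. With B3LYP-D3(BJ)/def2-SVP as the reference, ωB97M-V/def2-TZVP//B3LYP-D3(BJ)/def2-SVP gives a barrier, counted from the separated molecules, that is 3.8 kcal/mol higher, in electronic energy in the gas phase.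

Shifts leave the heights themselves open, so how high is the barrier at each level? The geometry's own level yields a barrier that comes to 6.5 kcal/mol in electronic energy above the separated molecules at B3LYP-D3(BJ)/def2-SVP in the gas phase. Next in the same order stands a barrier that comes to 13.1 kcal/mol in electronic energy above the separated molecules at B3LYP/def2-SVP//B3LYP-D3(BJ)/def2-SVP in the gas phase. Then the calculation has a barrier that comes to 4.8 kcal/mol in electronic energy above the separated molecules at B3LYP-D3(BJ)/6-31G(d)//B3LYP-D3(BJ)/def2-SVP in the gas phase. After that comes a barrier that comes to 11.4 kcal/mol in electronic energy above the separated molecules at B3LYP/6-31G(d)//B3LYP-D3(BJ)/def2-SVP in the gas phase. The fifth level yields a barrier that comes to 10.3 kcal/mol in electronic energy above the separated molecules at ωB97M-V/def2-TZVP//B3LYP-D3(BJ)/def2-SVP in the gas phase.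

One more thing has to be asked, apart from the barrier: what energy separates the two sides of the reaction? The geometry's own level has a reaction energy of -31.2 kcal/mol in electronic energy between the separate, relaxed molecules of the two sides at B3LYP-D3(BJ)/def2-SVP in the gas phase. Next stands a reaction energy of -25.4 kcal/mol in electronic energy between the separate, relaxed molecules of the two sides at B3LYP/def2-SVP//B3LYP-D3(BJ)/def2-SVP in the gas phase. Then comes a reaction energy of -35.9 kcal/mol in electronic energy between the separate, relaxed molecules of the two sides at B3LYP-D3(BJ)/6-31G(d)//B3LYP-D3(BJ)/def2-SVP in the gas phase. The fourth level has a reaction energy of -30.0 kcal/mol in electronic energy between the separate, relaxed molecules of the two sides at B3LYP/6-31G(d)//B3LYP-D3(BJ)/def2-SVP in the gas phase. The fifth closes the series with a reaction energy of -42.4 kcal/mol in electronic energy between the separate, relaxed molecules of the two sides at ωB97M-V/def2-TZVP//B3LYP-D3(BJ)/def2-SVP in the gas phase.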